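`C[N:5]1[C:9](=O)[CH2:3][C@H:2]1C=O`

The forecaster pictured a ring that would come apart on its own, with nothing external taking part. It reasoned that the cost would lie mainly in how well the two cleavages could be staggered. The forecaster argued that two ring bonds would have to loosen before the compensating pi bonds were made, and that this would make the fragmentation of a four-membered ring costly. The formyl group on C2 should conjugate with the developing double bond between C3 and C2, and the forecaster expected this to lower the barrier compared with an unsubstituted ring. The forecaster judged the barrier by weighing that cost against that help. For the lengths, the forecaster reasoned that the nitrogen lone pair would push into C9 as C3-C9 loosened, so that this fragment would straighten into the isocyanate with help from the heteroatom. It expected C3-C9 to be the further stretched of the two bonds at the transition state, and it expected C2-N5 to be stretched less. The forecaster judged the transition state central, with a geometry roughly midway between the ring and the separated fragments.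

As drawn, from left to right, this step is a [2+2] cycloreversion of a beta-lactam to an alkene and an isocyanate.

In the drawn reactant, `C[N:5]1[C:9](=O)[CH2:3][C@H:2]1C=O`, the four ring atoms are N5, C9, C3 and C2. N5 carries a methyl group, C9 a carbonyl oxygen and C2 a formyl group, while C3 is the ring methylene. C3-C9 and C2-N5 break, which leaves no ring at all, so the products are two separate molecules. The methyl group stays on N5 and the formyl group stays on C2. C3-C2 rises to a double bond in `C=CC=O`, and N5-C9 rises to a double bond in `CN=C=O`.

Lengths are the plainest measure of what happens to the ring, and they can be taken one breaking bond at a time. The path begins with C3-C9 at 1.54 Å at the reactant end of the path and arrives at C3-C9 at 1.79 Å at the transition state. The forecast of 2.25 Å for C3-C9 was 0.46 Å too long. For the other breaking bond, the path begins with C2-N5 at 1.46 Å at the reactant end of the path and arrives at C2-N5 at 2.35 Å at the transition state. As for this distance, the forecast of 1.98 Å for C2-N5 was 0.37 Å too short.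

Distances alone leave open how much bonding remains across each stretched contact. Bond orders and charges speak to that question: charges are IAO charges and bond orders are Wiberg bond orders in the IAO basis, at B3LYP-D3(BJ)/def2-SVP. The computed structure has C3-C9 with a bond order of 0.54 at the transition state and C2-N5 with a bond order of 0.18. On the side of the new double bonds stand C3-C2 with a bond order of 1.34 and N5-C9 with a bond order of 1.47. How far has each breaking bond come? Here C3-C9 has made 42% of its change in bond order, and C2-N5 has made 82% of its change in bond order. The two breaking bonds have made 62% of their change in bond order on average, with a synchronicity of 0.68 at the transition state. The blind forecast that the transition state would be central does not hold: this is a late transition state. On the sequence, along the path C2-N5 changes before C3-C9, and the path runs in one stage.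

The four atoms of the changing bonds also have charges, and each can be read beside its value in the reactant. At N5 the comparison runs from a charge of -0.19 e on N5 at the reactant end of the path to a charge of -0.38 e on N5 at the transition state. At C9 it runs from a charge of 0.42 e on C9 at the reactant end of the path to a charge of 0.45 e on C9 at the transition state. At C3 the pair is a charge of -0.30 e on C3 at the reactant end of the path and a charge of -0.30 e on C3 at the transition state. At C2 the pair is a charge of -0.05 e on C2 at the reactant end of the path and a charge of -0.01 e on C2 at the transition state.

With geometry and bonding described, the energy of the step is the remaining item. Barriers are counted from the reactant at its lowest located minimum; unless something else is named they are given in electronic energy, in the gas phase, at ωB97M-V/def2-TZVP//B3LYP-D3(BJ)/def2-SVP. For the overall step, the calculation places a reaction energy of 15.5 kcal/mol in electronic energy between the separate, relaxed molecules of the two sides at ωB97M-V/def2-TZVP//B3LYP-D3(BJ)/def2-SVP in the gas phase. The climb to the transition state comes out as a 57.7 kcal/mol barrier in electronic energy above the reactant at its lowest located minimum at ωB97M-V/def2-TZVP//B3LYP-D3(BJ)/def2-SVP in the gas phase. The blind forecast of 42.0 kcal/mol for the barrier in electronic energy above the reactant at its lowest located minimum at ωB97M-V/def2-TZVP//B3LYP-D3(BJ)/def2-SVP in the gas phase was 15.7 kcal/mol too low.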